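In `N#CC[C@@H:3]1[CH2:1][CH2:6][C:5]1=O>>N#CC[CH:3]=[CH2:1].O=[C:5]=[CH2:6]`, two bonds have to break: C6-C1 and C3-C5.

The step drawn here, read from left to right, is a [2+2] cycloreversion of a cyclobutanone to a ketene and an alkene.

What stands on the left? A single molecule, `N#CC[C@@H:3]1[CH2:1][CH2:6][C:5]1=O`, a ketone with a four-membered ring. Its ring runs C3, C1, C6, C5 and back to C3, and C5 is the carbonyl carbon.

What sits at the reacting atoms? C3 carries one hydrogen and a cyanomethyl group, and it is a stereocentre as drawn. C1 and C6 carry two hydrogens each. C5 carries the carbonyl oxygen.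

What stands on the right? Two separate molecules. One is the nitrile `N#CC[CH:3]=[CH2:1]`, with a terminal alkene, and in it C1-C3 rises to a double bond. The other is the ketene `O=[C:5]=[CH2:6]`, and in it C6-C5 rises to a double bond.

Reaction energies are differences between the separate, relaxed molecules of the two sides; the energies are electronic, in the gas phase; both levels are run on one set of geometries, from B3LYP-D3(BJ)/def2-SVP.

At B3LYP-D3(BJ)/def2-SVP this step's reaction energy is 27.6 kcal/mol; at B3LYP-D3(BJ)/def2-TZVP it is 20.7 kcal/mol: a shift of -6.9 kcal/mol.

Within the class, over 53 counted steps, the median shift is -6.6 kcal/mol, with eight of ten between -7.3 kcal/mol and -6.1 kcal/mol; among those counted, this step lies inside that span.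

For a further step in this class, the reaction energy at B3LYP-D3(BJ)/def2-TZVP is estimated as the one at B3LYP-D3(BJ)/def2-SVP less 6.6 kcal/mol, with a margin of 0.7 kcal/mol, that span's farthest reach from its median; what the margin covers is the shift's spread among the counted steps, not the error of either level.

Worked on this step, 27.6 kcal/mol less 6.6 kcal/mol makes 21.0 kcal/mol; at B3LYP-D3(BJ)/def2-TZVP the calculation gives 20.7 kcal/mol, 0.3 kcal/mol away, inside the margin.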